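Take the structures as drawn and look at what sits on the reacting atoms: `C[CH2:8][OH:6].C[C@H](C(F)(F)F)[CH:3]=[O:4]>>C[CH:8]=[O:6].C[C@H](C(F)(F)F)[CH2:3][OH:4]`. In the alcohol, C8 carries a methyl group, the oxygen O6 and the hydrogen H8, and O6 carries H6. In the aldehyde, C3 is double-bonded to O4, and next to C3 stands a carbon that bears a methyl group and the trifluoromethyl group.

What must change? H8-C3 forms and H8-C8 breaks; H6-O4 forms and O6-H6 breaks. C8-O6 rises to a double bond, and C3-O4 drops to a single bond. As drawn, from left to right, this step is an uncatalysed transfer of two hydrogens from an alcohol to a carbonyl group.

What would you expect from these structures alone? The forecaster reasoned that both hydrogens would move in one concerted step. It reasoned that a saddle with no metal centre or base to polarize the partners would be highly charge-separated. The forecaster argued that the trifluoromethyl group should make C3 more electrophilic and ease hydride delivery. The forecaster thought that the methyl group on C8 would help as well. For the reaction energy, the forecaster reasoned that the trifluoromethyl group would destabilise the aldehyde more than the derived alcohol. It concluded that reducing this aldehyde at the expense of forming the new one should be downhill.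

So how high is the climb? Start with the convention: the level is ωB97M-V/def2-TZVP//B3LYP-D3(BJ)/def2-SVP in the gas phase, the energies are given in electronic energy and a barrier is counted from the separated molecules, unless something else is named. The calculation gives a 25.5 kcal/mol barrier at ωB97M-V/def2-TZVP//B3LYP-D3(BJ)/def2-SVP in the gas phase, in electronic energy, above the separated molecules. The blind forecast of 44.0 kcal/mol for the barrier in electronic energy above the separated molecules at ωB97M-V/def2-TZVP//B3LYP-D3(BJ)/def2-SVP in the gas phase was 18.5 kcal/mol too high.

Now, from where do you count? Two partners offer you two zeros: the separated molecules, or the complex that they form. Take the complex, and the same saddle point carries a 32.7 kcal/mol barrier at ωB97M-V/def2-TZVP//B3LYP-D3(BJ)/def2-SVP in the gas phase, in electronic energy, above the complex of the two partners. How far apart do the two zeros lie on the level of the geometries? Counted from the complex of the two partners the barrier in electronic energy at B3LYP-D3(BJ)/def2-SVP in the gas phase is 12.2 kcal/mol higher than counted from the separated molecules. The depth of the complex is no sharp number here: in a double-zeta basis close partners borrow each other's basis functions, and that lowers both the complex and the transition state by a few kcal/mol against the separated molecules.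

What happens if you keep the structures and change the level? Level after level on the same structures (the saddle point and the minima on both sides, from B3LYP-D3(BJ)/def2-SVP), the barrier in electronic energy above the separated molecules in the gas phase reads 16.3 kcal/mol at B3LYP-D3(BJ)/def2-SVP, 24.4 kcal/mol at B3LYP/6-31G(d), 24.1 kcal/mol at M06-2X/def2-TZVP, 18.5 kcal/mol at PBE0-D3(BJ)/def2-TZVP and 25.5 kcal/mol at ωB97M-V/def2-TZVP. Take the shifts in turn. With B3LYP-D3(BJ)/def2-SVP as the reference, B3LYP/6-31G(d)//B3LYP-D3(BJ)/def2-SVP gives a barrier, counted from the separated molecules, that is 8.1 kcal/mol higher, in electronic energy in the gas phase. Likewise, with B3LYP-D3(BJ)/def2-SVP as the reference, M06-2X/def2-TZVP//B3LYP-D3(BJ)/def2-SVP gives a barrier, counted from the separated molecules, that is 7.8 kcal/mol higher, in electronic energy in the gas phase. And again, with B3LYP-D3(BJ)/def2-SVP as the reference, PBE0-D3(BJ)/def2-TZVP//B3LYP-D3(BJ)/def2-SVP gives a barrier, counted from the separated molecules, that is 2.2 kcal/mol higher, in electronic energy in the gas phase.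

Where does the step lead? The path ends with a -4.4 kcal/mol reaction energy at ωB97M-V/def2-TZVP//B3LYP-D3(BJ)/def2-SVP in the gas phase, in electronic energy, between the minima at the two ends of the path. The geometry's own level has a -3.8 kcal/mol reaction energy at B3LYP-D3(BJ)/def2-SVP in the gas phase, in electronic energy, between the minima at the two ends of the path. The two sides show a -4.2 kcal/mol reaction energy at ωB97M-V/def2-TZVP//B3LYP-D3(BJ)/def2-SVP in the gas phase, in electronic energy, between the separate, relaxed molecules of the two sides. The blind forecast of -4.0 kcal/mol for the reaction energy in electronic energy between the separate, relaxed molecules of the two sides at ωB97M-V/def2-TZVP//B3LYP-D3(BJ)/def2-SVP in the gas phase was 0.2 kcal/mol too high, which counts as a hit.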